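How high is the barrier when the chlorinated phenyl ring turns against the pyrazole in this enone? Take the drawing first.

`c1cc[c:2]([Cl:9])[c:3]([cH:6]1)-[c:5]1[c:7](cn([n:4]1)-c1ccccc1)/[CH:8]=C/C(=O)c1c(cc(cc1)OC)OC`

A pyrazole with a phenyl group on its ring nitrogen carries a vinyl arm at C7, and that arm runs on to a ketone and a dimethoxyphenyl ring. The moving part is C5-C3, the single bond from the pyrazole to the chlorinated phenyl ring. The motion is a biaryl-type turn through the plane. Next to the axis, C7 bears an alkene or imine carbon, N4 is bare, C2 bears a chlorine and C6 bears a hydrogen. In the flat form C7 lines up with C6, and N4 with C2. Both geometries and energies are those of OrbMol v2 (a neural network potential). A forecast came first, though, written from the drawing and the motion alone.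

The forecaster first picked out which of the possible flat arrangements this motion passes through, and judged it the easier of the pair, with the chlorine beside the small ring nitrogen and away from the vinyl arm. Even so, that arrangement carried penalties on both sides. The forecaster saw the chlorine's lone pairs facing the nitrogen's lone pair, an electrostatic push with only modest contact, as the five-membered ring splays its neighbours outward. On the other edge, the hydrogen on the phenyl ring pressed against the vinyl arm, which was thought likely to swing out of the pyrazole plane and give up some conjugation to make room. Better overlap between the rings in the plane and some bending at the ring junction were taken to repay part of the cost, yet ring-to-ring conjugation looked too weak to compete with the clashes. The forecaster therefore placed the start strongly twisted, held back from a full quarter turn by a little conjugation. With crowding on both edges, the barrier through the plane was put at a middling height, above that of a biaryl with a single neighbouring substituent.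

Here is what the calculation returned for the three points. The potential was built to copy ωB97M-V/def2-TZVPD. The turn of the rings comes first. The twist of one ring against the other goes from about 60° at the start to 9° at the saddle and to about 70° at the end. For the twist at the start the guess, 60°, equals what was computed. The dihedral angle C7-C5-C3-C2 is 169° at the saddle point. C5-C3 is 1.48 Å at all three points, and the angle N4-C5-C3 is 122° at the start, 121° at the transition state and 121° at the end. The contact distances come next. Where C7 passes C6, H8···H6 closes to 1.94 Å in the transition state. At the saddle point, where N4 meets C2, N4···Cl9 is down to 2.88 Å. Now the energies. Energies are gas-phase electronic energy, measured from the starting form. The path passes over a saddle point 6.1 kcal/mol above the start. The barrier belongs to one initial conformer. For the barrier the guess was 5.5 kcal/mol, 0.6 kcal/mol too low. The end lies at 0.5 kcal/mol against the start, which counts as level. Only this passage was computed, not the one that brings C7 past C2.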